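This case is best approached from the structures alone, with the reaction drawn in full: `c1ccc([C:9]#[N+:1][S-:3])cc1.C[C:4](c1ncco1)=[CH2:5]>>C[C@:4]1(c2ncco2)[S:3][N:1]=[C:9](c2ccccc2)[CH2:5]1`. In `[S-:3][N+:1]#[C:9]c1ccccc1` a phenyl group sits on C9; C9 is joined by a triple bond to N1, which bears the formal positive charge, and N1 is joined to S3, which bears the formal negative charge. In `[CH2:5]=[C:4](C)c1ncco1` the two carbons of the double bond differ: C4 bears a methyl group and an oxazole ring, attached through the ring carbon that lies between its oxygen and its nitrogen, whereas C5 is a methylene end with only hydrogens on it. Read across the arrow, the drawing pairs C9 with C5 and S3 with C4. Two bonds form, C9-C5 and S3-C4. C5-C4 drops to a single bond. C9-N1 is drawn triple on the left and double on the right. The phenyl group stays on C9, and the methyl group and the oxazole ring stay on C4, which is drawn as a stereocentre. The result, `C[C@@:4]1(c2ncco2)[CH2:5][C:9](c2ccccc2)=[N:1][S:3]1`, holds a five-membered ring. That ring runs S3, N1, C9, C5, C4 and back to S3.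

As drawn, from left to right, this step is a 1,3-dipolar cycloaddition of a nitrile sulfide to an alkene.

Two conventions are needed for an account of the path. Unless something else is named, barriers are counted from the complex of the two partners and given in electronic energy, in the gas phase, at B3LYP-D3(BJ)/def2-SVP. Bond orders are Wiberg bond orders in the IAO basis and charges are IAO charges.

Where on the path does the transition state lie? The transition state comes at 29% of the stretch of the path in which the bonds change. The pairs to look at there are C9 with C5 and S3 with C4. 29% into the stretch of the path in which the bonds change, the electronic energy at B3LYP-D3(BJ)/def2-SVP in the gas phase stands at 12.7 kcal/mol above the complex of the two partners; C9-C5 is 2.20 Å long (bond order 0.30), S3-C4 is 2.92 Å long (0.17). How high does the transition state stand? The calculation finds a barrier of 12.7 kcal/mol in electronic energy above the complex of the two partners at B3LYP-D3(BJ)/def2-SVP in the gas phase. Beside it stands a barrier of 16.4 kcal/mol in electronic energy above the complex of the two partners at ωB97M-V/def2-TZVP//B3LYP-D3(BJ)/def2-SVP in the gas phase.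

How far have the two forming bonds come at the transition state? At the transition state the two forming bonds stand, on average, at 25% of their change in bond order; under 40% counts as early and over 60% as late, so it is early; the per cent of the stretch measures something else, the place on the way. Do C9-C5 and S3-C4 change together or one after the other? Along the path S3-C4 lags behind C9-C5. Bond by bond, C9-C5 is half changed at 39% of the stretch of the path in which the bonds change, and S3-C4 is half changed at 55% of that stretch. The path runs in one stage.

Along the path, the bonds to look at are again C9-C5 and S3-C4. 73% into the stretch of the path in which the bonds change, the electronic energy at B3LYP-D3(BJ)/def2-SVP in the gas phase stands at 11.4 kcal/mol below the complex of the two partners; C9-C5 is 1.58 Å long (bond order 0.93), S3-C4 is 2.48 Å long (0.59). At 73% of that stretch the path is not yet at its end: the energy there lies 19.5 kcal/mol above the minimum at the product end of the path. The computed step has a reaction energy of -30.9 kcal/mol in electronic energy between the minima at the two ends of the path at B3LYP-D3(BJ)/def2-SVP in the gas phase. This step's reaction energy is better taken from ωB97M-V/def2-TZVP, which on the same geometries gives -41.0 kcal/mol.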